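The bonds to make and break are plain from `N#Cc1ccc(/[CH:5]=[CH:8]\[CH2:6][SiH3:3])cc1>>N#Cc1ccc([C@@H:5]([CH:8]=[CH2:6])[SiH3:3])cc1`: Si3-C5 forms and Si3-C6 breaks. The step drawn here, read from left to right, is a 1,3-silyl shift of an allylsilane.

On the left, the silyl group with Si3 is bonded to C6, a methylene carbon. C6 is joined to C8, and C8 carries a double bond to C5. C5 is bonded to a six-membered carbon ring, and a cyano group stands on the opposite position of that ring. On the right, Si3 is bonded to C5, and C5 holds four different groups: a hydrogen, the silyl group, the ring and the two-carbon unit of C8 and C6. The drawing also shows a change in the carbon chain. C6-C8 rises to a double bond, and C8-C5 drops to a single bond. C8 is bonded to C5 and to C6 on both sides, so the chain of three carbons stays whole. The silyl group has moved from one end of that chain to the other, and the double bond has moved the opposite way. Si3 carries three hydrogens on both sides. The ring and the cyano group are drawn alike on both sides, neither side carries a formal charge, and one molecule goes in and one comes out. What the drawing leaves open is how the silicon makes the trip.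

One convention for what comes: unless something else is named, an energy here is an electronic energy at B3LYP-D3(BJ)/def2-SVP in the gas phase, and a barrier is counted from the minimum at the reactant end of the path. The bond orders are of Wiberg's kind, in the IAO basis.

For Si3 and its two carbon partners, C5 and C6, the calculation finds that at 24% of the stretch of the path in which the bonds change the electronic energy at B3LYP-D3(BJ)/def2-SVP in the gas phase is 37.3 kcal/mol above the minimum at the reactant end of the path, with Si3-C5 at 2.60 Å (bond order 0.07), Si3-C6 at 2.16 Å (0.57).

Where does the transition state lie on the way? The transition state comes at 46% of the stretch of the path in which the bonds change. And how far have the bond changes come there? Judged by how far the bond changes have come at the transition state, 49% on average (under 40% early, over 60% late), the transition state is central; the per cent of the stretch says where it lies on the way, which is another measure.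

How high does the path stand at that transition state? The climb comes out as a barrier of 46.1 kcal/mol in electronic energy above the minimum at the reactant end of the path at B3LYP-D3(BJ)/def2-SVP in the gas phase. Next to it stands a barrier of 46.9 kcal/mol in electronic energy above the minimum at the reactant end of the path at ωB97M-V/def2-TZVP//B3LYP-D3(BJ)/def2-SVP in the gas phase.

Do Si3-C5 and Si3-C6 change together, or one after the other? Along the path Si3-C5 lags behind Si3-C6. Along the path the bonds change in one stage.

Return to Si3, C5 and C6 once more: at 99% of the stretch of the path in which the bonds change the electronic energy at B3LYP-D3(BJ)/def2-SVP in the gas phase is 14.4 kcal/mol above the minimum at the reactant end of the path, with Si3-C5 at 1.96 Å (bond order 0.82), Si3-C6 at 2.95 Å (0.03).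

At 99% of that stretch the path is not yet at its end: the energy there lies 10.3 kcal/mol above the minimum at the product end of the path. For the step as a whole, the calculation puts down a reaction energy of 4.1 kcal/mol in electronic energy between the minima at the two ends of the path at B3LYP-D3(BJ)/def2-SVP in the gas phase.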